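Which bonds have to be made and broken in `C/[N:2]=[CH:6]/[O:4][C:8](N)=O>>C[N:2]([C:8](N)=O)[CH:6]=[O:4]`? C8-N2 is the one to make, C8-O4 the one to break. Sorted by what happens to the bonds, this step stands with steps that start from one molecule, from two public data sets, recomputed alike, in which likewise a carbon-nitrogen bond forms, a carbon-oxygen bond breaks, a carbon-oxygen single bond becomes a double bond and a carbon-nitrogen double bond becomes a single bond. The class takes in which changing bonds share an atom and leaves out all else in a structure; in size the members go up to 9 non-hydrogen atoms.

What are you looking at in the reactant? It is an open chain with a methyl group on N2, and N2 stands doubly bonded to C6. C6 carries one hydrogen and a single bond to O4, and O4 is bonded to C8. And what sits on C8? A carbonyl oxygen and an amino group, which makes C8 the carbon of a carbamoyl group. You have two nitrogens in this molecule, so which one takes up C8? N2, the one with the methyl group. C6-O4 rises to a double bond, and C6-N2 drops to a single bond. At the saddle point the reacting atoms N2, C6, O4 and C8 form a ring of four atoms. What is new in the product, a urea with a formyl group? N2 now bears three carbons: the methyl carbon, C6 and C8. C6 is a formyl carbon, with O4 as its carbonyl oxygen, and O4 now bears C6 alone. C8 bears N2 in place of O4.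

Geometries from B3LYP-D3(BJ)/def2-SVP; on them electronic energies in the gas phase, barriers from the minimum at the reactant end of the path. 26.6 kcal/mol at B3LYP-D3(BJ)/def2-SVP, 28.5 kcal/mol at ωB97M-V/def2-TZVP: this step's barrier moves by +1.9 kcal/mol between the two. Over 50 steps of the class, computed alike, that change has a median of +1.5 kcal/mol; its middle eight tenths run from +0.1 kcal/mol to +4.7 kcal/mol: this step lies inside that span. A median move of +1.5 kcal/mol is less than the scatter around it: the allowance counts for more than the median; the barrier at ωB97M-V/def2-TZVP of a next step computed alike is estimated by its barrier at B3LYP-D3(BJ)/def2-SVP with the class's median added, give or take 3.2 kcal/mol: of the steps counted, eight of ten or more bear that out. Left as it stands, this step's 26.6 kcal/mol at B3LYP-D3(BJ)/def2-SVP lies 1.9 kcal/mol from its barrier at ωB97M-V/def2-TZVP; once the median is added the distance is 0.4 kcal/mol (the sum: 28.1 kcal/mol): within the allowance. This step is one of the 50 steps counted.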